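`CC(C)(C)[C:3]1=[CH:1][C@H:10]2[C:4](C)=[CH:7][C@@H:2]1[C:9](=O)[O:5]2>>CC(C)(C)[c:3]1[cH:2][cH:7][c:4](C)[cH:10][cH:1]1.O=[C:9]=[O:5]`

`COB(OC)[C:3]1=[CH:1][C@@H:10]2[C:4](C)=[CH:7][C@H:2]1[C:9](=O)[O:5]2>>COB(OC)[c:3]1[cH:2][cH:7][c:4](C)[cH:10][cH:1]1.O=[C:9]=[O:5]`

As drawn, from left to right, either reaction is a retro-Diels-Alder loss of carbon dioxide from the bicyclic adduct of a 2-pyrone and an alkyne.

Same in the tert-butyl member and the dimethoxyboryl member: the skeleton, the methyl group and the bonds that break. Each reactant is a six-membered carbon ring spanned by a two-atom lactone bridge. Going round the ring by labels: C3 is double-bonded to C1, C1 is joined to the bridgehead C10, C10 to C4, C4 is double-bonded to C7, C7 is joined to the other bridgehead C2, and C2 closes back on C3. The bridge runs from C2 to the carbonyl carbon C9, then to the bridge oxygen O5, then to C10.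

C2-C9 breaks and C10-O5 breaks; no new bond joins atoms that were apart. O5-C9 rises to a double bond in the carbon dioxide that comes off. In the ring, C2-C3, C2-C7, C4-C10 and C10-C1 gain double-bond character, and C3-C1 and C7-C4, drawn double in the reactant, are bonds of the benzene ring in the product.

One group differs, the one on C3: tert-butyl in the tert-butyl member, and dimethoxyboryl, bound through boron, in the dimethoxyboryl member. Neither broken bond ends on C3; it sits next to C2, which loses its bond to C9. The methyl group is on C4, next to C10. The other product is the benzene ring, carrying the methyl group and the varied group directly across the ring from each other.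

The geometries come from B3LYP-D3(BJ)/def2-SVP for both levels; all barriers here are electronic energies in the gas phase; at 1.0 kcal/mol or less a gap counts as too close to call; both members' barriers are counted from the reactant at its lowest located minimum.

At B3LYP-D3(BJ)/def2-SVP the calculation gives 14.7 kcal/mol for the tert-butyl member and 16.8 kcal/mol for the dimethoxyboryl member: the tert-butyl member has the lower barrier, by 2.1 kcal/mol.

At ωB97M-V/def2-TZVP the barrier is 19.7 kcal/mol for the tert-butyl member and 21.4 kcal/mol for the dimethoxyboryl member; the gap is 1.7 kcal/mol, and the lower barrier is the tert-butyl member's.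

Set against B3LYP-D3(BJ)/def2-SVP, ωB97M-V/def2-TZVP moves the tert-butyl member's barrier by +5.0 kcal/mol and the dimethoxyboryl member's by +4.6 kcal/mol; taken as the dimethoxyboryl member's barrier less the tert-butyl member's, the gap is +2.1 kcal/mol at B3LYP-D3(BJ)/def2-SVP and +1.7 kcal/mol at ωB97M-V/def2-TZVP, a move of 0.4 kcal/mol.

Across 329 counted pairs of 247 reactions in this class, 4.9 kcal/mol is the median size of a barrier's move and 0.2 kcal/mol that of a gap's; eight of ten gaps move by 0.4 kcal/mol or less; where the gap is called at B3LYP-D3(BJ)/def2-SVP, in 129 pairs, the order holds at ωB97M-V/def2-TZVP in 118, turns in none and is too close to call in 11; the class's count takes in this pair too.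

With a further pair of the class in view, the gap at B3LYP-D3(BJ)/def2-SVP stands for the gap at ωB97M-V/def2-TZVP, give or take 0.4 kcal/mol in eight cases of ten; against a gap's 0.2 kcal/mol, a barrier's own median move is 4.9 kcal/mol: twice as much or more; what is counted is what the change of level does to a pair's gap, not the error of either level.

With 0.4 kcal/mol, the move of this pair's gap lies within the allowance of 0.4 kcal/mol; the order of the two holds, with the tert-butyl member the lower at B3LYP-D3(BJ)/def2-SVP as at ωB97M-V/def2-TZVP.

How often such an estimate holds was counted on some computed cases of the class; for further cases it may hold less often.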